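Start with what is on the page. In `O=c1o[cH:1][cH:2][cH:9][cH:3]1` C1 carries the ring oxygen and C3 sits next to the ring carbonyl, with C2 and C9 between them. In `CCOC(=O)/[CH:5]=[CH:8]/C` C5 carries the ethyl ester group and C8 carries the methyl group. The step as drawn is `O=c1o[cH:1][cH:2][cH:9][cH:3]1.CCOC(=O)/[CH:5]=[CH:8]/C>>CCOC(=O)[C@H:5]1[C@H:1]2OC(=O)[C@H:3]([CH:9]=[CH:2]2)[C@@H:8]1C`. The step drawn here, read from left to right, is a Diels-Alder reaction of a 2-pyrone with an alkene. Two bonds form, C3-C8 and C1-C5. The alkene bond C8-C5 drops to a single bond, and C9-C2 rises to a double bond.

Before any numbers, consider what a chemist would guess from these drawings. From the structures one would expect both bonds to be made through a single transition state, with no intermediate on the way. The ring oxygen should push electron density through the ring. C3 should be the more nucleophilic end of the ring and C1 should be the poorer donor. The ester group should draw density away from C8 and make it the electrophilic end of the alkene. The forecaster concluded that C3 and C8 should be the strongest pairing, and that C3-C8 would change before C1-C5. The forecaster judged the ring to be a reluctant diene and the alkene to be only moderately activated. The forecaster reasoned that this pairing should fix the height of the barrier, and that the transition state would lie around the middle of the path.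

Now for the calculation. What follows is electronic energy at B3LYP-D3(BJ)/def2-SVP in the gas phase wherever nothing else is named, with each barrier counted from the complex of the two partners. By bond order is meant the Wiberg bond order in the IAO basis, by charge the IAO charge.

On the climb, keep an eye on C3-C8 and C1-C5. 24% into the stretch of the path in which the bonds change, the electronic energy at B3LYP-D3(BJ)/def2-SVP in the gas phase stands at 17.2 kcal/mol above the complex of the two partners; C3-C8 is 2.45 Å long (bond order 0.14), C1-C5 is 2.45 Å long (0.13).

How many stages does the path have? The blind forecast that the path would run in one stage holds: the path has a single stage.

Where does the transition state lie? The transition state comes at 49% of the stretch of the path in which the bonds change. The blind forecast that the transition state would be central holds: the two forming bonds have made 41% of their change in bond order at the transition state, on average: by that measure (under 40% early, over 60% late) it is central; where it lies on the way, in per cent of the stretch, is another measure.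

Do C3-C8 and C1-C5 change one after the other? The blind forecast that C3-C8 would change before C1-C5 along the path does not hold: along the path C3-C8 and C1-C5 change together. Bond by bond, C3-C8 reaches half of its change at 55% of the stretch of the path in which the bonds change, and C1-C5 reaches half of its change at 56% of that stretch.

How high is the barrier? The calculation gives a 25.7 kcal/mol barrier in electronic energy above the complex of the two partners at ωB97M-V/def2-TZVP//B3LYP-D3(BJ)/def2-SVP in the gas phase. Beside it stands a 23.3 kcal/mol barrier in electronic energy above the complex of the two partners at B3LYP-D3(BJ)/def2-SVP in the gas phase. The blind forecast of 23.0 kcal/mol for the barrier in electronic energy above the complex of the two partners at B3LYP-D3(BJ)/def2-SVP in the gas phase came out 0.3 kcal/mol too low, which counts as a hit.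

Back to the atoms C3, C8, C1 and C5. 95% into the stretch of the path in which the bonds change, the electronic energy at B3LYP-D3(BJ)/def2-SVP in the gas phase stands at 4.4 kcal/mol below the complex of the two partners; C3-C8 is 1.73 Å long (bond order 0.87), C1-C5 is 1.71 Å long (0.87).

At 95% of that stretch the path is not yet at its end: the energy there lies 8.8 kcal/mol above the minimum at the product end of the path. For the whole step the calculation gives a reaction energy in electronic energy between the minima at the two ends of the path at B3LYP-D3(BJ)/def2-SVP in the gas phase that comes to -13.2 kcal/mol. B3LYP-D3(BJ)/def2-SVP puts this step's reaction energy too high: on the same geometries ωB97M-V/def2-TZVP gives -20.7 kcal/mol.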